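`C/[N:6]=[CH:2]/[C:9](OC(F)(F)F)=[CH:1]\[O:8][C:7](C)=O>>C[N:6](/[CH:2]=[C:9](/OC(F)(F)F)[CH:1]=[O:8])[C:7](C)=O`

`C/[N:6]=[CH:2]/[C:9]([N+](=O)[O-])=[CH:1]\[O:8][C:7](C)=O>>C[N:6](/[CH:2]=[C:9](/[N+](=O)[O-])[CH:1]=[O:8])[C:7](C)=O`

One class holds both reactions shown: taken from left to right as drawn, either one is a 1,5-shift of an acyl group from oxygen to nitrogen.

Both the trifluoromethoxy member and the nitro member are built on one open chain, running N6, C2, C9, C1, O8, and in both a single molecule stands on each side of the arrow. On the left-hand side, N6 carries a methyl group and is double-bonded to C2, C9 is double-bonded to C1, and O8 on C1 holds the acetyl group through C7. On the right-hand side, N6 holds the methyl group, C2 and the acetyl group, which makes it an amide nitrogen, while C1 and O8 form an aldehyde. N6-C7 is the new bond, and O8-C7 is lost. C2-C9 rises to a double bond, and C1-O8 rises to a double bond. N6-C2 drops to a single bond, and C9-C1 drops to a single bond.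

The one group that is changed stands on C9: trifluoromethoxy, bound through its oxygen, in the trifluoromethoxy member, and nitro, bound through its nitrogen, in the nitro member. It sits on C9 on each side. C9 is an atom of both C2-C9 and C9-C1, and it lies two bonds from N6 and two bonds from O8.

What is compared throughout is the reaction energy at B3LYP-D3(BJ)/def2-SVP in the gas phase; one definition serves both members: right-hand side less left-hand side, taken between the reactant and the product, each at its lowest located minimum; lower means further towards the negative; at 1.0 kcal/mol or less apart, two reaction energies are too close to call; the same structures, optimised at B3LYP-D3(BJ)/def2-SVP, are used for both kinds of energy, and the harmonic frequencies come from that level; each free energy is that of ideal gases at 1 atm and 298.15 K. The trifluoromethoxy member has a reaction energy of -9.6 kcal/mol in electronic energy, the nitro member one of -14.1 kcal/mol; the nitro member's reaction energy is the lower of the two, by 4.5 kcal/mol. In free energy the trifluoromethoxy member shows a reaction energy of -8.0 kcal/mol, the nitro member one of -13.1 kcal/mol, so that the nitro member lies 5.1 kcal/mol lower. On paper, the nitro member's reaction forwards and the trifluoromethoxy member's backwards add up to an exchange, whose energy is the nitro member's reaction energy less the trifluoromethoxy member's. From electronic energy to free energy, +1.6 kcal/mol is the shift of the trifluoromethoxy member's reaction energy and +1.0 kcal/mol that of the nitro member's: the difference goes from -4.5 kcal/mol to -5.1 kcal/mol, a change of 0.6 kcal/mol. For 168 pairs from 147 reactions of the class, the median sizes are 1.5 kcal/mol for the shift of a reaction energy and 0.6 kcal/mol for the change of a difference; in eight pairs out of ten the change stays at 1.1 kcal/mol or less; a lower member is named in electronic energy in 107 pairs; in free energy that member stays lower in 98, gives way in none, and the call is too close in 9; this pair was itself counted. In the case of one more pair from this class, estimate the difference in free energy by the one in electronic energy; eight times out of ten the two lie within 1.1 kcal/mol; of the 107 ranked pairs the ranking survives in 98; the 0.6 kcal/mol of a difference compares with 1.5 kcal/mol for a reaction energy on its own: at least double; the 1.1 kcal/mol reflects how the differences scatter, not how accurate the harmonic treatment is. This pair's own difference changes by 0.6 kcal/mol between the two settings, within the rule's 1.1 kcal/mol; in electronic energy as in free energy, the lower reaction energy belongs to the nitro member.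

How often such an estimate holds was counted on some computed cases of the class; for further cases it may hold less often.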